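`CO[C:9]1=[N:8][C@@H:3](c2cccnc2)[CH2:1]1`

Look at the ring as drawn and tell me what sits on it. It has four members: C9, N8, C3 and C1. C9 carries a methoxy group and is double-bonded to N8. C3 carries one hydrogen and a pyridine ring. C1 is a plain methylene with two hydrogens, joined to both C3 and C9. Written out with labels, the step is `CO[C:9]1=[N:8][C@@H:3](c2cccnc2)[CH2:1]1>>CO[C:9](/[N:8]=[CH:3]/c1cccnc1)=[CH2:1]`. As drawn, from left to right, this step is a four-electron ring opening of a 1-azetine. What changes? C1-C3 breaks, and you lose the ring. C1-C9 rises to a double bond, N8-C3 rises to a double bond, and C9-N8 drops to a single bond. The methoxy group stays on C9 and the pyridine ring stays on C3, so the product is an open chain with a methylene end.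

Now to the calculation. The saddle point and the minima on both sides were optimised at B3LYP-D3(BJ)/def2-SVP, and every other level in this case is a single point on those structures. For the energies, the level is B3LYP-D3(BJ)/def2-SVP in the gas phase and the energies are given in electronic energy, unless something else is named; a barrier is counted from the reactant at its lowest located minimum. Two questions stand open. What does each other level do to the barrier? And how high is the barrier at each of them?

Keep your structures and go to the first of the other levels: in electronic energy in the gas phase, the change from B3LYP-D3(BJ)/def2-SVP to B3LYP/6-31G(d)//B3LYP-D3(BJ)/def2-SVP moves the barrier, counted from the reactant at its lowest located minimum, by 0.5 kcal/mol, which counts as about the same. Two levels with one method name and two basis sets come next. In electronic energy in the gas phase, the change from B3LYP-D3(BJ)/def2-SVP to M06-2X/6-311+G(d,p)//B3LYP-D3(BJ)/def2-SVP raises the barrier, counted from the reactant at its lowest located minimum, by 4.7 kcal/mol. Then, in electronic energy in the gas phase, the change from B3LYP-D3(BJ)/def2-SVP to M06-2X/def2-TZVP//B3LYP-D3(BJ)/def2-SVP raises the barrier, counted from the reactant at its lowest located minimum, by 4.4 kcal/mol. Take another name of level on the same structures: in electronic energy in the gas phase, the change from B3LYP-D3(BJ)/def2-SVP to PBE0-D3(BJ)/def2-SVP//B3LYP-D3(BJ)/def2-SVP raises the barrier, counted from the reactant at its lowest located minimum, by 3.9 kcal/mol. One level remains: in electronic energy in the gas phase, the change from B3LYP-D3(BJ)/def2-SVP to ωB97M-V/def2-TZVP//B3LYP-D3(BJ)/def2-SVP raises the barrier, counted from the reactant at its lowest located minimum, by 5.2 kcal/mol.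

And the barriers themselves? The barrier in electronic energy above the reactant at its lowest located minimum in the gas phase, always with the saddle point and the minima on both sides as optimised at B3LYP-D3(BJ)/def2-SVP, comes to 29.5 kcal/mol at B3LYP-D3(BJ)/def2-SVP, 30.0 kcal/mol at B3LYP/6-31G(d), 34.2 kcal/mol at M06-2X/6-311+G(d,p), 33.9 kcal/mol at M06-2X/def2-TZVP, 33.4 kcal/mol at PBE0-D3(BJ)/def2-SVP and 34.7 kcal/mol at ωB97M-V/def2-TZVP.

Now set the open chain against the ring. Where do you find the two sides of the step? The calculation has a -5.7 kcal/mol reaction energy in electronic energy between the separate, relaxed molecules of the two sides at B3LYP-D3(BJ)/def2-SVP in the gas phase, and next to it stands a -4.6 kcal/mol reaction energy in electronic energy between the separate, relaxed molecules of the two sides at B3LYP/6-31G(d)//B3LYP-D3(BJ)/def2-SVP in the gas phase. For the same two molecules you then find a -0.6 kcal/mol reaction energy in electronic energy between the separate, relaxed molecules of the two sides at M06-2X/6-311+G(d,p)//B3LYP-D3(BJ)/def2-SVP in the gas phase, beside a -1.5 kcal/mol reaction energy in electronic energy between the separate, relaxed molecules of the two sides at M06-2X/def2-TZVP//B3LYP-D3(BJ)/def2-SVP in the gas phase. The remaining pair is a 0.3 kcal/mol reaction energy in electronic energy between the separate, relaxed molecules of the two sides at PBE0-D3(BJ)/def2-SVP//B3LYP-D3(BJ)/def2-SVP in the gas phase and a 1.2 kcal/mol reaction energy in electronic energy between the separate, relaxed molecules of the two sides at ωB97M-V/def2-TZVP//B3LYP-D3(BJ)/def2-SVP in the gas phase.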